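Here is the problem as it is set. Take the ring closure `N[C:7](=[O:5])[CH:6]=[CH2:9]>>N[C:7]1=[CH:6][CH2:9][O:5]1`. How high is the barrier above the reactant, and what is the C9-O5 distance at the transition state? Give both in the following convention. The RGD1 data set gives the saddle point and the energies: electronic energies at B3LYP-D3/TZVP in the gas phase, each side as the set optimised it. Ours, on the set's geometries, are the bond orders (Wiberg, IAO basis) and the IAO charges, at B3LYP-D3(BJ)/def2-SVP. The set assigned the saddle point to this reaction with a trained classifier, and it reports no path followed from it at a DFT level.

You begin with the drawn structures. In the reactant O5 is doubly bonded to C7, C7 is singly bonded to C6, and C6 is doubly bonded to the methylene carbon C9. In the product O5 and C9 are bonded, so a ring of four atoms is drawn. Which bonds change? C9-O5 forms. C6-C9 drops to a single bond, C7-C6 rises to a double bond, and C7-O5 drops to a single bond. The amino group stays on C7 on both sides.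

What would one expect from the structures alone? The forecaster reasoned that the small ring gives up a strong carbonyl double bond and the stabilisation of the amide, so the product should lie high above the reactant. It reasoned that opening such a ring should be fairly easy, perhaps eased by the amino group. The forecaster reasoned that the forward barrier should be the energy of the closure with the opening barrier set on top. The forecaster expected a product-like saddle point, with O5 close to C9 but at a distance beyond that of the ring bond.

Now the energies. For the closure the data set has a 42.8 kcal/mol reaction energy. The way back shows a reverse barrier of 18.1 kcal/mol above the product. What you were asked for is the forward climb, and the calculation finds a 60.9 kcal/mol barrier above the reactant. On that height, the blind forecast of 56.0 kcal/mol for the barrier lies 4.9 kcal/mol under the calculated value.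

How far has the new bond come? The transition state is late. The optimised saddle point has C9-O5 at 1.91 Å at the transition state, and C9-O5 has made 60% of its change in bond order. The forecast of 1.97 Å for C9-O5 is 0.06 Å longer than the calculated value and counts as a hit.

Answer: a barrier of 60.9 kcal/mol above the reactant at B3LYP-D3/TZVP; C9-O5 at 1.91 Å at the transition state.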